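The forecaster could see only the drawn structures, the list of bonds that change, and the method to be used. It saw no energy, no length and no bond order from the calculation.

The reactant is `C1N[CH2:8][C:4]1=[N:7][OH:6]`, a four-membered ring with one nitrogen in it and an oxime group on C4. The product is `C(N[CH3:8])[C:4]#[N+:7][O-:6]`, an open chain. Between the two drawings the ring bond C4-C8 breaks, O6-H6 breaks, and C8-H6 forms, so C8 becomes a methyl carbon on the amine nitrogen. C4 is drawn with a triple bond to N7, and O6 carries a formal negative charge next to a formally positive N7. The five reacting atoms, O6, N7, C4, C8 and H6, make up the ring of the transition state.

The forecaster reasoned that a hydrogen shift around so small a ring would be geometrically awkward, and it thought that the orbitals involved would be poorly aligned for a smooth transfer. The forecaster judged that opening the small ring would make the breaking of the ring bond inexpensive. It reasoned that the ring nitrogen beside the methylene carbon should stabilise whatever character develops on that carbon. The forecaster held that the product would be a high-energy dipolar species, so the step was expected to cost energy overall. The forecaster inferred that the saddle point should look like the product. It expected the ring bond to be mostly gone there, and it expected the bond from oxygen to hydrogen to be considerably stretched. Weighing the awkward geometry against the two helping factors, it guessed a barrier toward the top of what fragmentations of this kind should show.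

Now the saddle point as the calculation has it. In the reactant the calculation gives C4-C8 at 1.52 Å in the reactant as the data set optimised it and O6-H6 at 0.98 Å. The saddle point has lengths of 1.39 Å for C8-H6 and 1.99 Å for C4-C8 and 1.35 Å for O6-H6 at the transition state. Its vibrational analysis gives a single imaginary frequency of 1426i cm-1. For comparison, the finished methyl group has C8-H6 at 1.10 Å in the product as the data set optimised it.

To judge how much of each bond is left, lengths need the company of bond orders; the bond orders are of Wiberg's kind, in the IAO basis and the charges are IAO charges, at B3LYP-D3(BJ)/def2-SVP on the data set's geometries. The calculation gives a bond order of 0.48 for C8-H6 at the transition state, a bond order of 0.43 for C4-C8 and a bond order of 0.40 for O6-H6. On how far each has come: C8-H6 stands at 50% of its change in bond order, and C4-C8 stands at 57% of its change in bond order. For the third bond, O6-H6 stands at 53% of its change in bond order. Over the set, on average the three forming and breaking bonds stand at 53% of their change in bond order. The two bonds of the oxime unit itself are also touched: the calculation gives a bond order of 2.03 for N7-C4 and a bond order of 1.24 for O6-N7. The charges give -0.16 e on C8 in the reactant as the data set optimised it and 0.37 e on H6. At the saddle point they give -0.31 e on C8 at the transition state and 0.22 e on H6.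

Next the energies, and a word on how they are quoted: energies are given in electronic energy at B97-D3/def2-mSVP in the gas phase, unless something else is named, and a barrier is counted from the reactant as the data set optimised it. The energies at B97-D3/def2-mSVP are those of the data set of Grambow, Pattanaik and Green; the set checked that the motion of the imaginary mode fits the bonds that change and reports no path followed down from the saddle point; bond orders, charges and any energy named at B3LYP-D3(BJ)/def2-SVP are ours, on the data set's geometries. The calculation gives a barrier of 56.8 kcal/mol in electronic energy at B97-D3/def2-mSVP in the gas phase (above the reactant as the data set optimised it). For the balance between the two sides it gives a reaction energy of -10.6 kcal/mol in electronic energy at B97-D3/def2-mSVP in the gas phase (between the two sides as the data set optimised them). The forecaster's expectation that the step would cost energy overall does not hold at this level. The way back to the ring has a reverse barrier of 67.4 kcal/mol in electronic energy at B97-D3/def2-mSVP in the gas phase (above the product as the data set optimised it). Our own check on the same geometries gives a barrier of 64.9 kcal/mol in electronic energy at B3LYP-D3(BJ)/def2-SVP//B97-D3/def2-mSVP in the gas phase (above the reactant as the data set optimised it).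

That leaves the four guesses, one at a time. On the height: the blind forecast of 48.0 kcal/mol for the barrier in electronic energy at B97-D3/def2-mSVP in the gas phase (above the reactant as the data set optimised it) came out 8.8 kcal/mol too low. On the look of the saddle point: the blind forecast that the transition state would be late does not hold: the transition state is central. On the ring bond: the blind forecast of 2.15 Å for C4-C8 at the transition state came out 0.16 Å too long. On the bond from oxygen to hydrogen: the forecast of 1.35 Å for O6-H6 came out exactly right, which counts as a hit.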